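`c1csc([C:7]#[N+:1][O-:8])c1.C[C:6](C(F)F)=[CH2:2]`

Five atoms make up the ring in which the bonds change: N1, C7, O8, C2 and C6. To see how they are joined, read the whole reaction as drawn: `c1csc([C:7]#[N+:1][O-:8])c1.C[C:6](C(F)F)=[CH2:2]>>C[C@:6]1(C(F)F)[C:7](c2cccs2)=[N:1][O:8][CH2:2]1`. As drawn, from left to right, this step is a 1,3-dipolar cycloaddition of a nitrile oxide to an alkene. Partner A is `[O-:8][N+:1]#[C:7]c1cccs1`, which bears N1, C7 and O8, and partner B is `[CH2:2]=[C:6](C)C(F)F`, which bears C2 and C6.

What has to happen in this ring? Two bonds have to form, C7-C6 and O8-C2. C6-C2 drops to a single bond, and C7-N1 ends as the double bond of the new ring. What sits on the reacting atoms? C7 carries a thiophene ring, C6 carries a methyl group and a difluoromethyl group, and C2 is a methylene end. The drawing ends there. It leaves several questions open: how far apart the joining atoms are at the saddle point, how much bonding exists there, and where that point lies between the two ends of the path.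

Start with distance, the plainest thing to ask about. The optimised transition state has lengths of 2.27 Å for C7-C6 and 2.17 Å for O8-C2 at the transition state. For comparison, the ring in its finished form has a C7-C6 distance of 1.53 Å at the product end of the path and an O8-C2 distance of 1.43 Å.

A distance alone is a poor measure of bonding, and a second measure is needed. The bond orders are of Wiberg's kind, in the IAO basis and the charges are IAO charges, at B3LYP-D3(BJ)/def2-SVP. In these terms the saddle point has a bond order of 0.27 for C7-C6 at the transition state and a bond order of 0.28 for O8-C2. C7-C6 has made 29% of its change in bond order, and O8-C2 has made 30% of its change in bond order. The transition state is early, and the path has a single stage.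

And the bonds already present in the partners? The same structure carries a bond order of 2.03 for C7-N1 at the transition state, a bond order of 1.57 for C6-C2 and a bond order of 1.40 for O8-N1.

Does either partner hand electrons to the other on the way there? The saddle point carries a net charge of -0.01 e on partner A at the transition state and a net charge of 0.01 e on partner B at the transition state.

Only now does the height of the step come in, and its terms must be stated. The level is PBE0-D3(BJ)/def2-TZVP//B3LYP-D3(BJ)/def2-SVP in the gas phase, the energies are given in electronic energy and a barrier is counted from the complex of the two partners, unless something else is named. The calculation gives a barrier that comes to 19.2 kcal/mol in electronic energy above the complex of the two partners at PBE0-D3(BJ)/def2-TZVP//B3LYP-D3(BJ)/def2-SVP in the gas phase.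

What does it cost to bend each partner into shape, and what is paid back once they meet? The electronic distortion energy of partner B at B3LYP-D3(BJ)/def2-SVP in the gas phase, 8.2 kcal/mol, is smaller than that of partner A, 20.3 kcal/mol. The 20.3 kcal/mol of electronic energy to distort partner A, the 8.2 kcal/mol of electronic energy to distort partner B and the electronic interaction energy of -17.7 kcal/mol between them add up to the barrier of 10.8 kcal/mol in electronic energy above the separated molecules at B3LYP-D3(BJ)/def2-SVP in the gas phase.

Where does the step end? The five-membered ring stands at the end of the path with a reaction energy that comes to -39.0 kcal/mol in electronic energy between the minima at the two ends of the path at PBE0-D3(BJ)/def2-TZVP//B3LYP-D3(BJ)/def2-SVP in the gas phase.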